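Start with the drawing, and read it with me: `CO[C:3](=[CH2:8])[O:4][CH2:2][C:1](C(=O)N(C)C)=[CH2:6]>>CO[C:3]([CH2:8][CH2:6][C:1](C(=O)N(C)C)=[CH2:2])=[O:4]`. Which groups sit on the reacting atoms? C3 carries a methoxy group and O4, and its double bond runs to the methylene end C8. O4 is joined to C2, C2 to C1, and C1 has a double bond to the methylene end C6. Those six atoms, C8, C3, O4, C2, C1 and C6, form the ring of reacting atoms. You can write down the changes at once: C8-C6 forms, O4-C2 breaks, C3-O4 rises to a double bond, C2-C1 rises to a double bond, C8-C3 drops to a single bond and C1-C6 drops to a single bond.

What differs between the two cases? Only the group on C1, a dimethylcarbamoyl group in the structure above and a trifluoroacetyl group in `CO[C:3](=[CH2:8])[O:4][CH2:2][C:1](C(=O)C(F)(F)F)=[CH2:6]`. The change sits on a reacting atom, directly between C2 and C6.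

What should that do? The forecaster reasoned that the two oxygens on C3 would make C8 strongly nucleophilic. It reasoned that C8 would attack C6 and that negative charge would build on C1. The forecaster judged that the group on C1 would act mostly by how well it stabilised that charge. It thought the amide a weak acceptor because its nitrogen lone pair would push electron density back into its carbonyl. The forecaster thought the trifluoroacetyl group a far stronger acceptor. The forecaster expected the trifluoroacetyl member to have the lower barrier, and it guessed a figure for the gap.

What follows is electronic energy at ωB97M-V/def2-TZVP on geometries from B3LYP-D3(BJ)/def2-SVP in the gas phase wherever nothing else is named, with each barrier counted from the reactant at its lowest located minimum. The blind forecast that the trifluoroacetyl member would have the lower barrier holds: the barrier in electronic energy above the reactant at its lowest located minimum at ωB97M-V/def2-TZVP//B3LYP-D3(BJ)/def2-SVP in the gas phase for the trifluoroacetyl member, 18.2 kcal/mol, is lower than that for the dimethylcarbamoyl member, 21.8 kcal/mol. As for the size of the difference, the blind forecast of 4.0 kcal/mol for the gap by which the trifluoroacetyl member would lie below the other, both barriers taken in electronic energy above the reactant at its lowest located minimum at ωB97M-V/def2-TZVP//B3LYP-D3(BJ)/def2-SVP in the gas phase, came out 0.4 kcal/mol too large, which counts as a hit. Read from one member to the other, the barrier in electronic energy above the reactant at its lowest located minimum at ωB97M-V/def2-TZVP//B3LYP-D3(BJ)/def2-SVP in the gas phase of the trifluoroacetyl member lies 3.6 kcal/mol below that of the dimethylcarbamoyl member.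

Now look inside the two transition states. The bond orders are of Wiberg's kind, in the IAO basis and the charges are IAO charges, at B3LYP-D3(BJ)/def2-SVP. Where on the path do they stand? The transition state is early in both members.

Take the new bond to begin with. C6 is bonded to C1, and the new bond reaches it from C8. C8-C6 at the transition state of the dimethylcarbamoyl member, 2.28 Å, is longer than that bond at the transition state of the trifluoroacetyl member, 2.21 Å. C2 is the other neighbour of C1, and there O4-C2 breaks. O4-C2 at the transition state of the dimethylcarbamoyl member, 1.72 Å, is longer than that bond at the transition state of the trifluoroacetyl member, 1.61 Å. How evenly do the two bonds change? O4-C2 and C8-C6 are about equally far along at the transition state of the dimethylcarbamoyl member.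

What about O4, the atom that C2 lets go? The charge on O4 at the transition state of the trifluoroacetyl member, -0.39 e, is more positive than that at the transition state of the dimethylcarbamoyl member, -0.42 e. And the three carbons at the ends of the reacting bonds? The two members are about the same in the charge on C8, the charge on C2 and the charge on C6, all at the transition state.

Where does the step end? The reaction energy in electronic energy between the separate, relaxed molecules of the two sides at ωB97M-V/def2-TZVP//B3LYP-D3(BJ)/def2-SVP in the gas phase for the dimethylcarbamoyl member, -39.1 kcal/mol, and that for the trifluoroacetyl member, -38.5 kcal/mol, are about the same.

Does the C8-C6 distance go along with the barrier here?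

In this pair the lower barrier in electronic energy above the reactant at its lowest located minimum at ωB97M-V/def2-TZVP//B3LYP-D3(BJ)/def2-SVP in the gas phase goes with the shorter C8-C6 distance at the transition state.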